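`C[O:8][C:6][CH2:4]c1ccco1`

H4-C6 forms in `C[O:8][C:6][CH2:4]c1ccco1>>C[O:8]/[CH:6]=[CH:4]/c1ccco1`. H4-C4 breaks in the same step. The step drawn here, read from left to right, is a 1,2-shift of hydrogen in a singlet carbene.

Read from the left-hand structure, C6 is drawn with two bonds, one to O8 and one to C4. O8 carries a methyl group. C4 carries H4 and a second hydrogen, and it is also joined to a ring. That ring is a furan, five atoms with one oxygen among them, and none of its atoms bears a label. In the right-hand structure the former H4 is bonded to C6, C4 keeps the ring and one hydrogen, and C4-C6 rises to a double bond. O8 is bonded to C6 on both sides of the arrow. So C6, drawn with two bonds on the left, carries three neighbours on the right: O8, C4 and the former H4. C4 has four neighbours on the left and three on the right. The atom that moves is H4, and it travels between two neighbouring carbons, C4 and C6; the furan ring and the methyl group are drawn alike on both sides.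

Energies and distances have to come from the calculation. Unless something else is named, an energy here is an electronic energy at B3LYP-D3(BJ)/def2-SVP in the gas phase, and a barrier is counted from the minimum at the reactant end of the path. By bond order is meant the Wiberg bond order in the IAO basis.

The two contacts of H4 are the ones to read along the path, H4-C6 and H4-C4. 25% into the stretch of the path in which the bonds change, the electronic energy at B3LYP-D3(BJ)/def2-SVP in the gas phase stands at 10.0 kcal/mol above the minimum at the reactant end of the path; H4-C6 is 1.63 Å long (bond order 0.14), H4-C4 is 1.15 Å long (0.76).

Where does the transition state lie? The transition state comes at 55% of the stretch of the path in which the bonds change. How far have the bond changes come at that point? Judged by how far the bond changes have come at the transition state, 48% on average (under 40% early, over 60% late), the transition state is central; the per cent of the stretch says where it lies on the way, which is another measure. How high is the barrier for H4 to pass from C4 to C6? The climb comes out as an 18.7 kcal/mol barrier in electronic energy above the minimum at the reactant end of the path at B3LYP-D3(BJ)/def2-SVP in the gas phase. Beside it stands a 20.9 kcal/mol barrier in electronic energy above the minimum at the reactant end of the path at ωB97M-V/def2-TZVP//B3LYP-D3(BJ)/def2-SVP in the gas phase. The path runs in one stage.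

Beyond the saddle point, the atoms to watch remain H4, C6 and C4. 94% into the stretch of the path in which the bonds change, the electronic energy at B3LYP-D3(BJ)/def2-SVP in the gas phase stands at 6.8 kcal/mol below the minimum at the reactant end of the path; H4-C6 is 1.14 Å long (bond order 0.87), H4-C4 is 1.73 Å long (0.06). The point at 94% of that stretch is not the path's end: its energy stands 48.6 kcal/mol above the minimum at the product end of the path. The step has a reaction energy in electronic energy between the minima at the two ends of the path at B3LYP-D3(BJ)/def2-SVP in the gas phase that comes to -55.4 kcal/mol.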